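In `Cl[C:9]1=[CH:3]C[CH:7]=[CH:6]1.c1coc([C:2](c2ccco2)=[S:4])c1>>Cl[C:9]1=[CH:6][C@H:7]2C[C@@H:3]1[C:2](c1ccco1)(c1ccco1)[S:4]2`, a chlorine atom sits on C9, next to the reacting carbon C3, and two furan rings sit on the reacting carbon C2. The step drawn here, read from left to right, is a hetero-Diels-Alder reaction of a diene with a thiocarbonyl compound. The diene `Cl[C:9]1=[CH:3]C[CH:7]=[CH:6]1` is a chlorocyclopentadiene, a five-membered carbon ring with the double bonds C3-C9 and C6-C7, joined by the single bond C9-C6. Its two diene ends, C3 and C7, each carry one hydrogen atom and are linked through the methylene carbon of the ring. The thiocarbonyl partner `[S:4]=[C:2](c1ccco1)c1ccco1` has a carbon-sulfur double bond, C2-S4, and each of its furan rings is attached to C2 through the ring carbon next to the oxygen. The product `Cl[C:9]1=[CH:6][C@H:7]2C[C@@H:3]1[C:2](c1ccco1)(c1ccco1)[S:4]2` is a bridged bicycle: a six-membered ring of one sulfur atom and five carbon atoms, with a methylene carbon spanning two of those carbons. Those two bridgehead carbons are C3 and C7, and both are drawn with a defined configuration. Two bonds form. C3-C2 forms between the thiocarbonyl carbon and the diene end beside the chlorine-bearing carbon. C7-S4 forms between sulfur and the other diene end, whose neighbour C6 carries hydrogen. C2-S4 drops to a single bond, and C2 then carries sulfur, C3 and the two furan rings. In the former diene, C3-C9 drops to a single bond and C6-C7 drops to a single bond, while C9-C6 rises to a double bond. The two levels differ in how the energy is computed, not in the structures: the geometries are those of B3LYP-D3(BJ)/def2-SVP; each reaction energy is taken between the separate, relaxed molecules of the two sides; electronic energies in the gas phase are used throughout. This step's reaction energy is -4.9 kcal/mol at B3LYP/def2-SVP and -18.7 kcal/mol at B3LYP-D3(BJ)/def2-SVP; the shift is -13.8 kcal/mol. In this class, with 160 steps counted, shifts run from -14.2 kcal/mol to -7.9 kcal/mol in eight cases of ten, with a median of -11.5 kcal/mol; this step, one of those counted, lies inside that span. For a further step of this class, take 11.5 kcal/mol off its reaction energy at B3LYP/def2-SVP to estimate the one at B3LYP-D3(BJ)/def2-SVP, usually to within 3.6 kcal/mol, that span's farthest reach from its median; the margin tells how well the one level can stand in for the other in this class, not how accurate either is. Worked on this step, -4.9 kcal/mol less 11.5 kcal/mol makes -16.4 kcal/mol; the calculation at B3LYP-D3(BJ)/def2-SVP has -18.7 kcal/mol, 2.3 kcal/mol away, inside the margin; taken over unchanged, the value at B3LYP/def2-SVP would lie 13.8 kcal/mol from the one at B3LYP-D3(BJ)/def2-SVP.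

How often such an estimate holds was counted on some computed cases of the class; for further cases it may hold less often.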